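Bonds by atom label, for the step drawn as `C=[C:6](C)[CH:5](N(N)N)[OH:7]>>C=[CH:6]C.NN(N)[CH:5]=[O:7]`: C6-H7 forms, H7-O7 breaks, C6-C5 breaks. Steps of two public data sets, computed anew, with the same pattern of forming, breaking and order-changing bonds between the same elements make up its class. The reactant is one open-chain molecule, with no ring as drawn. C5 is its central carbon and bears four different things: one hydrogen, the hydroxyl group through O7, a nitrogen, and C6. That nitrogen carries two amino groups, so the unit on C5 is a chain of three nitrogens joined through the middle one. C6 is an alkene carbon: it holds a methyl group, a double bond to a terminal methylene, and its link to C5. H7 is the hydroxyl hydrogen, and as drawn it sits on O7, one atom along from C5, while its new partner C6 stands on the other side of C5. The step takes one molecule apart into two. What is new in the products: C6 bears the former H7 where it bore C5, which makes the alkene fragment propene, and C5-O7 rises to a double bond, which makes C5 a carbonyl carbon and the second product a formamide whose nitrogen carries the two amino groups. C5 keeps its hydrogen and its nitrogen. The methyl group, the methylene end and the three nitrogens have the same bonds on both sides of the arrow. Two bonds break and one forms, and C5-O7 is the one bond that changes its order. At the saddle point the reacting atoms C5, C6, H7 and O7 form a ring of four atoms. Barriers from the minimum at the reactant end of the path, in electronic energy, in the gas phase, on geometries optimised at B3LYP-D3(BJ)/def2-SVP. At M06-2X/def2-TZVP this step's barrier is 73.6 kcal/mol, at ωB97M-V/def2-TZVP 72.8 kcal/mol: a move by -0.8 kcal/mol. For that change the class's median is -0.3 kcal/mol over 194 steps computed alike; eight of ten lie between -1.2 kcal/mol and 0.0 kcal/mol; this step lies inside that span. A small median move, -0.3 kcal/mol: what counts on a next step of this class computed alike is the allowance, 0.9 kcal/mol around the barrier at M06-2X/def2-TZVP with the median added: it held in eight of ten or more of these steps. For this step too the sum came within the allowance: 73.3 kcal/mol, 0.5 kcal/mol from its barrier at ωB97M-V/def2-TZVP; without the median added the miss is 0.8 kcal/mol; this step is one of the 194 steps counted.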